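Groups on and next to the reacting atoms can be read from the reaction as drawn: `O=c1o[cH:9][cH:2][cH:6][c:3]1C(F)(F)F.c1coc([C:5]#[CH:1])n1>>O=C1O[C@@H:9]2[CH:2]=[CH:6][C@@:3]1(C(F)(F)F)[C:5](c1ncco1)=[CH:1]2`. The step drawn here, read from left to right, is a Diels-Alder reaction of a 2-pyrone with an alkyne.

The pyrone `O=c1o[cH:9][cH:2][cH:6][c:3]1C(F)(F)F` is a six-membered ring of five carbons and one oxygen, and one of those carbons is the carbonyl carbon of a lactone. The four ring carbons C9, C2, C6 and C3 form the diene, with C9 and C3 as its reacting ends. C3 carries the trifluoromethyl group and is bonded to the carbonyl carbon. C9 carries a hydrogen and is bonded to the ring oxygen. C2 and C6 each carry one hydrogen. The alkyne `c1coc([C:5]#[CH:1])n1` is terminal: C1 carries a hydrogen, and C5 carries an oxazole ring, attached through the ring carbon that lies between the oxygen and the nitrogen of that ring.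

Two bonds form, C3-C5 and C9-C1. C6-C2 rises to a double bond. C3-C6 drops to a single bond, and C2-C9 drops to a single bond. The triple bond C5-C1 becomes a double bond. The carbonyl carbon and the ring oxygen change none of their bonds.

The product `O=C1O[C@@H:9]2[CH:2]=[CH:6][C@@:3]1(C(F)(F)F)[C:5](c1ncco1)=[CH:1]2` is bicyclic: a new six-membered carbocycle runs through C3, C5, C1, C9, C2 and C6, and the lactone unit of carbonyl carbon and oxygen bridges C3 and C9. C3 now bears four carbon neighbours and no hydrogen, one of them the trifluoromethyl carbon. C9 now bears the hydrogen, the oxygen, C1 and C2.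

Electronic energies in the gas phase, barriers from the separated molecules; both levels on geometries from B3LYP-D3(BJ)/def2-SVP. From B3LYP/def2-SVP to B3LYP-D3(BJ)/def2-SVP this step's barrier goes from 25.6 kcal/mol to 16.3 kcal/mol: by -9.3 kcal/mol. That move has a median of -9.9 kcal/mol in its class (163 steps computed alike) and runs from -11.0 kcal/mol to -8.7 kcal/mol in eight of ten: this step lies inside that span. What to allow for on a next step of this class computed alike: 1.2 kcal/mol around the barrier at B3LYP/def2-SVP with the class's median added, as in eight of ten or more of these steps. This step's own sum, 15.7 kcal/mol, misses its barrier at B3LYP-D3(BJ)/def2-SVP by 0.6 kcal/mol: within the allowance; with nothing added the two barriers lie 9.3 kcal/mol apart; this step is one of the 163 steps counted. On the same geometries the more reliable ωB97M-V/def2-TZVP gives this step a barrier of 24.4 kcal/mol.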